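Student: Which bonds have to be made and broken in `O[c:1]1[c:4](O)[c:2](O)[nH][c:9]1O>>O[C:1]1=[C:4](O)[C:2]2(O)N[C:9]12O`, and what does the barrier of this step tell me about a further step of its kind?

Tutor: A carbon-carbon bond forms, an aromatic carbon-carbon bond becomes a double bond, two aromatic carbon-carbon bonds become single bonds and two aromatic carbon-nitrogen bonds become single bonds: this step and the other members of its class, steps that start from one molecule, taken from two public data sets and computed anew, share this pattern of bonds. The sorting looks at the changing bonds and at which of them share an atom, at nothing beyond in the molecule; the members hold up to 9 non-hydrogen atoms.

The bond to make is C9-C2, and it joins the two ring carbons that flank the nitrogen. No bond breaks outright; the others change their order. The reactant is a pyrrole, a five-membered ring with a hydroxyl group on each of its four carbons and a hydrogen on its nitrogen. Walking round from the nitrogen, the ring runs C9, C1, C4, C2 and back to the nitrogen. C9-C1 drops to a single bond. C2-C4 drops to a single bond. C1-C4 rises to a double bond. The product is bicyclic, with C9-C2 as the shared edge of two rings: a three-membered ring closed through the nitrogen and a four-membered ring closed through C1 and C4, which holds the new double bond. C9 and C2 each now bear a hydroxyl group, the nitrogen and one another, with C1 and C4 each a doubly bonded carbon carrying its hydroxyl group.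

Both barriers count from the minimum at the reactant end of the path, at B3LYP-D3(BJ)/def2-SVP in the gas phase, with geometries and harmonic frequencies of that level; in this class one molecule passes through the saddle point. The zero-point energy is the vibrational energy left at absolute zero; the saddle point's share less the starting point's is added to the electronic barrier. With zero-point energy the barrier of this step reads 79.6 kcal/mol, in electronic energy 81.0 kcal/mol: they differ by the correction, -1.4 kcal/mol. In the 58 steps counted for this class the median correction is -2.4 kcal/mol, four in five from -2.9 kcal/mol to -1.6 kcal/mol; this step's correction lies over that range. With 2.4 kcal/mol taken off, the electronic barrier met the barrier with zero-point energy within 0.8 kcal/mol in at least four of five counted steps; the same serves for a further step of the class. Applied here the rule yields 78.6 kcal/mol, the calculation 79.6 kcal/mol; that leaves 1.0 kcal/mol, which is outside the margin.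

How often such an estimate holds was counted on some computed cases of the class; for further cases it may hold less often.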